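To find the bonds that have to be made and broken, start from the labelled step: `C[N:8]=[N+:5]=[N-:2].CC(C)N(C)[C:9]#[N:1]>>CC(C)N(C)[c:9]1[n:8](C)[n:5][n:2][n:1]1`. As drawn, from left to right, this step is a 1,3-dipolar cycloaddition of an organic azide to a cyano group.

N8-C9 and N2-N1 are the two new bonds on the product side. The drawing has no bond that breaks outright. On the left stands methyl azide, `C[N:8]=[N+:5]=[N-:2]`, a chain of three nitrogens, N8, N5 and N2. N8 carries the methyl group, N5 bears the formal positive charge and N2 the formal negative one. The other molecule is a cyanamide, `CC(C)N(C)[C:9]#[N:1]`: its cyano group, C9 triple-bonded to N1, sits on an amine nitrogen that also carries a methyl group and an isopropyl group. N1 has no substituent of its own, and N2 has none either. On the right stands a single molecule, the tetrazole `CC(C)N(C)[c:9]1[n:8](C)[n:5][n:2][n:1]1`, with no formal charges. Its ring has five atoms, four nitrogens and one carbon, running C9, N8, N5, N2, N1 and back to C9. C9-N1, drawn triple in the cyanamide, is now a ring bond, and N8-N5, drawn double in the azide, drops to a single bond. In the product, N8 with its methyl group and C9 with its amine nitrogen are ring neighbours.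

By reaction energy is meant the difference between the separate, relaxed molecules of the two sides; the comparison is of electronic energies in the gas phase; one set of geometries, optimised at B3LYP-D3(BJ)/def2-SVP, serves both levels. For this step the calculation gives a reaction energy of -27.2 kcal/mol at B3LYP/def2-SVP and of -33.4 kcal/mol at B3LYP-D3(BJ)/def2-SVP, a shift of -6.2 kcal/mol. Among the 31 steps counted for this class, shifts run from -8.5 kcal/mol to -5.7 kcal/mol in eight cases of ten, with a median of -6.8 kcal/mol; this step is not among those counted; it lies inside that span. For a further step in this class, take 6.8 kcal/mol off its reaction energy at B3LYP/def2-SVP to estimate the one at B3LYP-D3(BJ)/def2-SVP, give or take 1.7 kcal/mol, that span's farthest reach from its median; such a margin covers the move from one level to the other and says nothing of the error left at the second. Worked on this step, -27.2 kcal/mol less 6.8 kcal/mol makes -34.0 kcal/mol, where B3LYP-D3(BJ)/def2-SVP gives -33.4 kcal/mol, 0.6 kcal/mol away, inside the margin; without the median shift the two values lie 6.2 kcal/mol apart.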